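`OC[CH2:7][NH:3][CH:4]=[O:2]`

Notes to self, the formamide pair. What stays the same in both reactions: a formamide nitrogen N3 carries a methylene carbon C7, and that carbon walks from N3 over to the carbonyl oxygen O2. C7-N3 breaks, C7-O2 forms, and in the drawn structures N3-C4 rises to a double bond while C4-O2 drops to a single bond. The hydrogen on N3 stays where it is. The reacting atoms C7, N3, C4 and O2 close a ring of four atoms at the transition state. The product is a formimidate ester.

The hydroxymethyl member is `OC[CH2:7][NH:3][CH:4]=[O:2]>>[H]/[N:3]=[CH:4]/[O:2][CH2:7]CO`, starting from `O=CNCCO`. The 1-hydroxyethyl member is `C[C@@H](O)[CH2:7][NH:3][CH:4]=[O:2]>>[H]/[N:3]=[CH:4]/[O:2][CH2:7][C@@H](C)O`, starting from `C[C@@H](O)[CH2:7][NH:3][CH:4]=[O:2]`. The one change: the carbon attached to C7 bears a hydroxyl group in both, and in the 1-hydroxyethyl member it also bears a methyl group in place of a hydrogen. The varied group sits directly on C7, the atom that trades one bond for another. The added methyl itself is one carbon away from C7.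

Questions to keep open while reading on. How high is the barrier for a migration through a four-membered ring? Does the extra methyl shift it? Which of the two bonds at C7 has come further at the saddle point, and does that differ between the members? Where does the step end in energy?

Convention for what comes next: energies are given in electronic energy at ωB97M-V/def2-TZVP//B3LYP-D3(BJ)/def2-SVP in the gas phase, unless something else is named, and a barrier is counted from the minimum at the reactant end of the path. For the two climbs, the calculation gives that the barrier in electronic energy above the minimum at the reactant end of the path at ωB97M-V/def2-TZVP//B3LYP-D3(BJ)/def2-SVP in the gas phase for the hydroxymethyl member, 70.4 kcal/mol, and that for the 1-hydroxyethyl member, 71.1 kcal/mol, are about the same. As for the gap between them, the barrier in electronic energy above the minimum at the reactant end of the path at ωB97M-V/def2-TZVP//B3LYP-D3(BJ)/def2-SVP in the gas phase of the 1-hydroxyethyl member and that of the hydroxymethyl member lie 0.7 kcal/mol apart, which counts as about the same.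

Now the transition states. A word on the bookkeeping: the bond orders are of Wiberg's kind, in the IAO basis and the charges are IAO charges, at B3LYP-D3(BJ)/def2-SVP. The group stands on C7. C7-N3 is the bond to ask about at the start, then C7-O2. According to the calculation, at the transition state of the hydroxymethyl member, C7-O2 is less advanced than C7-N3. Turning to the other member, C7-N3 is further along than C7-O2 at the transition state of the 1-hydroxyethyl member. On where the saddle point lies along the path, the calculation finds that the transition state is central in both members. For the charges on the reacting atoms and the evenness of the bond changes, the two members are about the same in the mean share of their change in bond order that the two forming and breaking bonds have made, the charge on C7, the charge on N3, the charge on O2 and the synchronicity, all at the transition state.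

Where does the step end? The calculation gives that the reaction energy in electronic energy between the minima at the two ends of the path at ωB97M-V/def2-TZVP//B3LYP-D3(BJ)/def2-SVP in the gas phase for the hydroxymethyl member, 17.6 kcal/mol, and that for the 1-hydroxyethyl member, 17.3 kcal/mol, are about the same.

One more pair of numbers to keep for later. The calculation gives a 70.2 kcal/mol barrier in electronic energy above the minimum at the reactant end of the path at B3LYP-D3(BJ)/def2-SVP in the gas phase for the hydroxymethyl member. Next to it stands a 70.6 kcal/mol barrier in electronic energy above the minimum at the reactant end of the path at B3LYP-D3(BJ)/def2-SVP in the gas phase for the 1-hydroxyethyl member.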